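In `c1ccc([N+:7](=[CH2:4])[O-:1])cc1.O=C1OC[CH:3]=[CH:9]1>>O=C1OC[C@H:3]2[O:1][N:7](c3ccccc3)[CH2:4][C@@H:9]12`, a phenyl ring sits on N7, which also carries O1 and the methylene carbon C4; N7 bears the formal positive charge and O1 the formal negative one. In the five-membered lactone, C9 stands next to the carbonyl carbon, while C3 stands next to the ring methylene that leads to the ring oxygen. C3 and C9 share the double bond. The step drawn here, read from left to right, is a 1,3-dipolar cycloaddition of a nitrone to an alkene. Two bonds form, C4-C9 and O1-C3, and a new five-membered ring holding O1, N7, C4, C9 and C3 closes onto the lactone. C4-N7 drops to a single bond and C9-C3 drops to a single bond. At the transition state, which is exo, the reacting atoms form a ring of five atoms.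

The forecaster reasoned that the nitrone was electron-rich and that the alkene was electron-poor through its conjugated carbonyl. O1 should act as the nucleophilic end and C3 as the electrophilic site. The phenyl group on N7 should lower the reactivity of the nitrone, and the alkene held inside a ring should add a cost at the transition state; both should push the barrier up. The forecaster argued that turning two pi bonds into two sigma bonds should be strongly exothermic. The loss of delocalization in the nitrone and some cost in the new bicyclic system should temper that.

The level is ωB97M-V/def2-TZVP//B3LYP-D3(BJ)/def2-SVP in the gas phase and the energies are given in electronic energy, unless something else is named; a barrier is counted from the separated molecules. The calculation finds a barrier of 4.2 kcal/mol in electronic energy above the separated molecules at ωB97M-V/def2-TZVP//B3LYP-D3(BJ)/def2-SVP in the gas phase. Concerning the climb, the blind forecast of 14.0 kcal/mol for the barrier in electronic energy above the separated molecules at ωB97M-V/def2-TZVP//B3LYP-D3(BJ)/def2-SVP in the gas phase was 9.8 kcal/mol too high. Zero-point energy is the vibrational energy that a molecule keeps even at absolute zero. With that term, the saddle point stands at a barrier of 5.8 kcal/mol in electronic energy with zero-point energy above the separated molecules at ωB97M-V/def2-TZVP//B3LYP-D3(BJ)/def2-SVP in the gas phase. Next comes a barrier of 5.3 kcal/mol in enthalpy above the separated molecules at ωB97M-V/def2-TZVP//B3LYP-D3(BJ)/def2-SVP in the gas phase. The thermal corrections then bring a barrier of 18.7 kcal/mol in free energy (harmonic, 1 atm) above the separated molecules at ωB97M-V/def2-TZVP//B3LYP-D3(BJ)/def2-SVP in the gas phase. A separate treatment of the soft vibrations yields a barrier of 19.5 kcal/mol in free energy (low modes after Grimme, 1 atm) above the separated molecules at ωB97M-V/def2-TZVP//B3LYP-D3(BJ)/def2-SVP in the gas phase. The standard state is the final choice, and that treatment then gives a barrier of 17.6 kcal/mol in free energy (low modes after Grimme, 1 M) above the separated molecules at ωB97M-V/def2-TZVP//B3LYP-D3(BJ)/def2-SVP in the gas phase. The harmonic counterpart is a barrier of 16.8 kcal/mol in free energy (harmonic, 1 M) above the separated molecules at ωB97M-V/def2-TZVP//B3LYP-D3(BJ)/def2-SVP in the gas phase.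

The step ends with a reaction energy of -29.0 kcal/mol in electronic energy between the minima at the two ends of the path at ωB97M-V/def2-TZVP//B3LYP-D3(BJ)/def2-SVP in the gas phase. The geometry method has a reaction energy of -24.1 kcal/mol in electronic energy between the minima at the two ends of the path at B3LYP-D3(BJ)/def2-SVP in the gas phase. The relaxed partners show a reaction energy of -37.2 kcal/mol in electronic energy between the separate, relaxed molecules of the two sides at ωB97M-V/def2-TZVP//B3LYP-D3(BJ)/def2-SVP in the gas phase. As for the overall balance, the blind forecast of -27.0 kcal/mol for the reaction energy in electronic energy between the separate, relaxed molecules of the two sides at ωB97M-V/def2-TZVP//B3LYP-D3(BJ)/def2-SVP in the gas phase was 10.2 kcal/mol too high.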